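In `C/[CH:4]=[CH:1]/[CH:3]=[CH:7]/c1ccccc1.FC(F)[CH:2]=[O:6]>>C[C@@H:4]1[CH:1]=[CH:3][C@H:7](c2ccccc2)[C@@H:2](C(F)F)[O:6]1` you have to make two bonds, C7-C2 and C4-O6. Which atoms are these? Walk along the chain of the diene: C4 carries the methyl group, then come C1 and C3, and C7 carries the phenyl ring. In the aldehyde, C2 carries the difluoromethyl group and O6 is its oxygen. And what happens to the bonds already there? C2-O6 drops to a single bond, C7-C3 drops to a single bond and C1-C4 drops to a single bond, while C3-C1 rises to a double bond. Count round the product and you find a ring of six atoms as drawn, with O6 in it and one double bond, between C3 and C1.

As drawn, from left to right, this step is a hetero-Diels-Alder reaction of a diene with a heterodienophile.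

The saddle point of this step was optimised at B3LYP-D3(BJ)/def2-SVP, as were the minima on both sides. At that saddle point the reacting atoms form a ring of six atoms, and the transition state is exo, with the difluoromethyl group as the reference group. Every other level you meet today is a single point on those geometries. That leaves you with two open questions. How high is the barrier at each level? And how far does the number shift from one level to another?

Start with the level of the geometries. For the start, here the level is B3LYP-D3(BJ)/def2-SVP in the gas phase, energies are told in electronic energy and a barrier is measured from the separated molecules, save where something else is named. What comes out for the climb? The calculation finds an 11.8 kcal/mol barrier in electronic energy above the separated molecules at B3LYP-D3(BJ)/def2-SVP in the gas phase. And for the step from one side to the other? You get a -28.7 kcal/mol reaction energy in electronic energy between the separate, relaxed molecules of the two sides at B3LYP-D3(BJ)/def2-SVP in the gas phase.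

Now keep the functional and change the basis set. What do you read for the climb? On those geometries you now have an 11.3 kcal/mol barrier in electronic energy above the separated molecules at B3LYP-D3(BJ)/6-31G(d)//B3LYP-D3(BJ)/def2-SVP in the gas phase. The two sides of the step come out with a -28.4 kcal/mol reaction energy in electronic energy between the separate, relaxed molecules of the two sides at B3LYP-D3(BJ)/6-31G(d)//B3LYP-D3(BJ)/def2-SVP in the gas phase. How big is the shift? From B3LYP-D3(BJ)/def2-SVP to B3LYP-D3(BJ)/6-31G(d)//B3LYP-D3(BJ)/def2-SVP the barrier, counted from the separated molecules, moves by 0.5 kcal/mol: the two values count as about the same; both barriers are in electronic energy in the gas phase.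

Next, go back to the first basis set and change the functional. Here you find a 15.2 kcal/mol barrier in electronic energy above the separated molecules at ωB97X-D/def2-SVP//B3LYP-D3(BJ)/def2-SVP in the gas phase. For the step as a whole, the same single points give a -35.6 kcal/mol reaction energy in electronic energy between the separate, relaxed molecules of the two sides at ωB97X-D/def2-SVP//B3LYP-D3(BJ)/def2-SVP in the gas phase. And the shift? From B3LYP-D3(BJ)/def2-SVP to ωB97X-D/def2-SVP//B3LYP-D3(BJ)/def2-SVP the barrier, counted from the separated molecules, rises by 3.4 kcal/mol; both barriers are in electronic energy in the gas phase.

One level remains, and its name differs from that of the geometries in both functional and basis set. On the same geometries you get an 18.5 kcal/mol barrier in electronic energy above the separated molecules at M06-2X/def2-TZVP//B3LYP-D3(BJ)/def2-SVP in the gas phase. Across the whole step you have a -29.3 kcal/mol reaction energy in electronic energy between the separate, relaxed molecules of the two sides at M06-2X/def2-TZVP//B3LYP-D3(BJ)/def2-SVP in the gas phase. What is the shift this time? From B3LYP-D3(BJ)/def2-SVP to M06-2X/def2-TZVP//B3LYP-D3(BJ)/def2-SVP the barrier, counted from the separated molecules, rises by 6.7 kcal/mol; both barriers are in electronic energy in the gas phase.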